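`CC(C)(C)[C@:2]1(C)[CH:4]=[CH:7][O:1]1>>CC(C)(C)/[C:2](C)=[CH:4]/[CH:7]=[O:1]` and `CC(C)O[C@:2]1(C)[CH:4]=[CH:7][O:1]1>>CC(C)O/[C:2](C)=[CH:4]/[CH:7]=[O:1]`.

The two reactions drawn here belong to one class: read from left to right, each is a four-electron ring opening of a 2H-oxete.

In both the tert-butyl member and the isopropoxy member, the reactant contains a four-membered ring of O1, C2, C4 and C7, with a double bond between C4 and C7. C4 and C7 each carry one hydrogen, and C2 carries a methyl group. In both reactions O1-C2 breaks and the ring opens. In the same step, O1-C7 rises to a double bond, C4-C2 rises to a double bond, and C7-C4 drops to a single bond. The one group that is changed stands directly on C2, an atom that loses a bond: a tert-butyl group, joined through carbon, in the tert-butyl member and an isopropoxy group, joined through oxygen, in the isopropoxy member. Each product is an open-chain unsaturated aldehyde. O1 is the carbonyl oxygen on C7, and the alkene runs from C4 to C2, which still bears its methyl group and the tert-butyl or isopropoxy group.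

Each structure is optimised at B3LYP-D3(BJ)/def2-SVP, and the harmonic frequencies are computed on it at the same level; the level B3LYP-D3(BJ)/def2-SVP and the gas phase apply to every barrier here; no lower barrier is named where the two lie within 1.0 kcal/mol; both members' barriers are counted from the reactant at its lowest located minimum; zero-point-corrected means that the zero-point energy of the harmonic vibrations is added to the electronic energy.

In electronic energy, the tert-butyl member has a barrier of 23.9 kcal/mol and the isopropoxy member one of 8.6 kcal/mol; the isopropoxy member's is the lower by 15.3 kcal/mol.

The tert-butyl member comes to a barrier of 22.4 kcal/mol in the zero-point-corrected energy, the isopropoxy member to one of 7.7 kcal/mol: the isopropoxy member has the lower barrier, by 14.7 kcal/mol.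

From electronic energy to the zero-point-corrected energy the tert-butyl member's barrier moves by -1.5 kcal/mol and the isopropoxy member's by -0.9 kcal/mol; taken as the isopropoxy member's barrier less the tert-butyl member's, the gap is -15.3 kcal/mol in electronic energy and -14.7 kcal/mol in the zero-point-corrected energy, a move of 0.6 kcal/mol.

Taking the counted pairs of the class together, 368 pairs of 264 reactions, a gap moves by 0.1 kcal/mol in the median where a barrier moves by 1.8 kcal/mol (sizes alone), and by 0.3 kcal/mol or less in eight pairs of ten; the order that is called in electronic energy, in 296 pairs, stands in the zero-point-corrected energy in 291, is turned round in none and is too close to call in 5; this pair is among those counted.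

Where a further pair of the class comes in, the gap in electronic energy stands for the gap in the zero-point-corrected energy, give or take 0.3 kcal/mol in eight cases of ten; the barriers themselves move at least twice as far: 1.8 kcal/mol in the median against 0.1 kcal/mol; how true the harmonic treatment is lies outside these numbers.

Here the gap moves by 0.6 kcal/mol, which is beyond the allowance of 0.3 kcal/mol; and the order stands: the lower barrier is the isopropoxy member's in electronic energy and in the zero-point-corrected energy.

How often such an estimate holds was counted on some computed cases of the class; for further cases it may hold less often.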